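`FC(F)(F)[C:4](=[O:8])[N-:6][N+:3]#[C:1]c1ccccc1`

A phenyl group sits on C1 and a trifluoromethyl group on C4 in the step as drawn: `FC(F)(F)[C:4](=[O:8])[N-:6][N+:3]#[C:1]c1ccccc1>>FC(F)(F)[c:4]1[o:8][c:1](-c2ccccc2)[n:3][n:6]1`. The step drawn here, read from left to right, is a ring closure of an N-acyl nitrile imine to a 1,3,4-oxadiazole. The reactant `FC(F)(F)[C:4](=[O:8])[N-:6][N+:3]#[C:1]c1ccccc1` is an open chain. C4 carries the trifluoromethyl group, a double bond to O8 and a single bond to N6. N6 bears a formal negative charge and is joined to N3, which bears a formal positive charge. N3 is joined to C1 by a triple bond. The atoms of the reacting stretch run in the order O8, C4, N6, N3, C1, which places O8 and C1 at its two ends. The product `FC(F)(F)[c:4]1[o:8][c:1](-c2ccccc2)[n:3][n:6]1` is a five-membered ring of those same five atoms and carries no formal charge. Its two nitrogen atoms are neighbours in the ring, and its oxygen atom stands between the two ring carbons. One new bond forms, C1-O8, and it closes the ring. O8 has one bonded neighbour in the reactant and two in the product, C4 and C1. C1 has two neighbours in the reactant, N3 and a carbon of the phenyl group, and gains O8 as a third in the product. In a drawing of the product with localised bonds, C4-O8 drops to a single bond, N6-C4 rises to a double bond and C1-N3 drops to a double bond. Each barrier stands above the reactant at its lowest located minimum; the geometries are those optimised in the gas phase, and a solvent model enters by single-point energies on them; all barriers rest on electronic energies from B3LYP-D3(BJ)/def2-SVP. For this step a barrier of 7.6 kcal/mol in the gas phase stands beside one of 9.3 kcal/mol in a conductor-like polarizable continuum model of acetonitrile; the shift with the change of medium is +1.7 kcal/mol. Across the 134 steps counted in this class, this change of medium moves the barrier by +1.5 kcal/mol in the median; +0.6 kcal/mol to +1.9 kcal/mol covers eight of ten steps; this step is one of the counted; it lies within that span. For a further step that belongs to this class, to get the barrier in the conductor-like model of acetonitrile, add 1.5 kcal/mol to the one in the gas phase; the margin that goes with the estimate is 0.9 kcal/mol, the span's greatest distance from the median; the margin is on the shift alone, not on how true the continuum model is; at 0.9 kcal/mol the margin is over half of the median's 1.5 kcal/mol: the rule says which way the barrier shifts rather than how far. On the present step 7.6 kcal/mol plus 1.5 kcal/mol comes out at 9.1 kcal/mol; the barrier computed in the conductor-like model of acetonitrile is 9.3 kcal/mol, a distance of 0.2 kcal/mol, inside the margin; the barrier in the gas phase, left as it is, lies 1.7 kcal/mol from the value computed in the conductor-like model of acetonitrile.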